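`C[O:8][C:6][CH2:2]c1ccc(C#N)cc1`

Start with the two carbons that matter. C6 carries the methoxy group through O8, is bonded to C2 as well, and holds no hydrogen and no other group. Next door, C2 has two hydrogens, H2 among them, and it also bears a benzene ring with a cyano group at the para position.

The reaction as drawn is `C[O:8][C:6][CH2:2]c1ccc(C#N)cc1>>C[O:8]/[CH:6]=[CH:2]\c1ccc(C#N)cc1`. H2 moves from C2 to C6: the H2-C6 bond forms and the H2-C2 bond breaks. The step drawn here, read from left to right, is a 1,2-shift of hydrogen in a singlet carbene.

Anyone planning around a step like this wants a barrier, and then has to say which barrier is meant, since one and the same saddle point can be quoted in several kinds of energy. How high is the plain electronic climb? What happens to that figure as each correction goes on, one at a time?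

Begin with the bare number, and with what it is counted on: unless something else is named, an energy here is an electronic energy at ωB97M-V/def2-TZVP on geometries from B3LYP-D3(BJ)/def2-SVP in the gas phase, and a barrier is counted from the minimum at the reactant end of the path. For this step the calculation finds a barrier in electronic energy above the minimum at the reactant end of the path at ωB97M-V/def2-TZVP//B3LYP-D3(BJ)/def2-SVP in the gas phase that comes to 25.0 kcal/mol.

Now the vibrations come in, starting with their zero-point energy. Where does that put the step? Next in line stands a barrier in electronic energy with zero-point energy above the minimum at the reactant end of the path at ωB97M-V/def2-TZVP//B3LYP-D3(BJ)/def2-SVP in the gas phase that comes to 22.5 kcal/mol.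

The enthalpy of activation is the heat content of the saddle point minus that of the starting molecule, with the thermal motion of both counted in. Here the step has a barrier in enthalpy above the minimum at the reactant end of the path at ωB97M-V/def2-TZVP//B3LYP-D3(BJ)/def2-SVP in the gas phase that comes to 22.4 kcal/mol.

The calculation then reports a barrier in free energy (harmonic, 1 atm) above the minimum at the reactant end of the path at ωB97M-V/def2-TZVP//B3LYP-D3(BJ)/def2-SVP in the gas phase that comes to 22.4 kcal/mol. What does a separate treatment of the low modes do? That route leads to a barrier in free energy (low modes after Grimme, 1 atm) above the minimum at the reactant end of the path at ωB97M-V/def2-TZVP//B3LYP-D3(BJ)/def2-SVP in the gas phase that comes to 22.5 kcal/mol.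

The standard state is the last choice on the list. Does it touch the figure for this step, where one molecule goes to one molecule? With harmonic modes the answer is a barrier in free energy (harmonic, 1 M) above the minimum at the reactant end of the path at ωB97M-V/def2-TZVP//B3LYP-D3(BJ)/def2-SVP in the gas phase that comes to 22.4 kcal/mol. With the Grimme treatment it is a barrier in free energy (low modes after Grimme, 1 M) above the minimum at the reactant end of the path at ωB97M-V/def2-TZVP//B3LYP-D3(BJ)/def2-SVP in the gas phase that comes to 22.5 kcal/mol.

Past the saddle point the path ends at `C[O:8]/[CH:6]=[CH:2]\c1ccc(C#N)cc1`, where C2-C6 rises to a double bond. The step has a reaction energy in electronic energy between the minima at the two ends of the path at ωB97M-V/def2-TZVP//B3LYP-D3(BJ)/def2-SVP in the gas phase that comes to -46.2 kcal/mol. The step shows a reaction energy in electronic energy between the minima at the two ends of the path at B3LYP-D3(BJ)/def2-SVP in the gas phase that comes to -51.1 kcal/mol.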